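Take the reaction as drawn, `C[C:5]1=[C:1](C=O)[C@H:10]2[O:2][C:7](=O)[C@:3]1(Cl)[CH:11]=[CH:8]2>>O=[C:7]=[O:2].C[c:5]1[c:3](Cl)[cH:11][cH:8][cH:10][c:1]1C=O`, and start with the groups on the reacting atoms. C3 carries the chlorine and is bonded to C7, a carbonyl carbon. C10, the other bridgehead, is bonded to the ring oxygen O2, and O2 is bonded to C7. Next door, C5 carries the methyl group and C1 the aldehyde group, and these two share a double bond, with C5 bonded to C3 and C1 bonded to C10. C11 and C8 share the other double bond of the ring. What must go? C3-C7 and C10-O2 break, C7 leaves with O2 as carbon dioxide, and the six carbons C1, C5, C3, C11, C8 and C10 remain as the ring of the product.

As drawn, from left to right, this step is a retro-Diels-Alder loss of carbon dioxide from the bicyclic adduct of a 2-pyrone and an alkyne.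

What would you expect from these structures alone? The forecaster reasoned that both bonds would break through a single transition state, with no discrete intermediate. It judged that C10-O2 would be the more advanced of the two at that transition state, with C3-C7 lagging. Partial cleavage at C10 should leave positive character that the developing ring could delocalize, and the oxygen should keep the electrons. The forecaster expected less assistance for C3-C7, since the chlorine would withdraw density and the carbonyl carbon would resist becoming electron rich. It reasoned that a strongly exothermic step should have an early transition state, since the stabilization of the new ring would be only partly developed there. The forecaster guessed a figure for the barrier from the loss of carbon dioxide and the payoff of the new ring.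

Now walk along the path with me. For the numbers ahead, unless the sentence names something else, read every energy as electronic energy at B3LYP-D3(BJ)/def2-SVP in the gas phase and every barrier as measured from the minimum at the reactant end of the path. Keep in mind too that by bond order is meant the Wiberg bond order in the IAO basis, by charge the IAO charge.

How do the bonds change along the way? The blind forecast that the path would run in one stage holds: along the path the bonds change in one stage.

Where does the transition state lie? The transition state lies at 35% of the stretch of the path in which the bonds change. Now watch C3-C7 and C10-O2 at this saddle point. The point at 35% of the stretch of the path in which the bonds change has an electronic energy at B3LYP-D3(BJ)/def2-SVP in the gas phase of 13.4 kcal/mol above the minimum at the reactant end of the path, with 1.85 Å for C3-C7 (bond order 0.55), 1.85 Å for C10-O2 (0.48). On its place along the path, the blind forecast that the transition state would be early does not hold: at the transition state the two breaking bonds stand, on average, at 41% of their change in bond order; under 40% counts as early and over 60% as late, so it is central; the per cent of the stretch measures something else, the place on the way.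

And which of C10-O2 and C3-C7 moves first? The blind forecast that C10-O2 would change before C3-C7 along the path has the numbers leaning its way: the bond orders at the transition state put C10-O2 ahead, though not by enough on every measure for a firm call.

How high is the climb? The calculation gives a barrier of 17.8 kcal/mol at ωB97M-V/def2-TZVP//B3LYP-D3(BJ)/def2-SVP in the gas phase, in electronic energy, above the minimum at the reactant end of the path. Beside it stands a barrier of 13.4 kcal/mol at B3LYP-D3(BJ)/def2-SVP in the gas phase, in electronic energy, above the minimum at the reactant end of the path. The blind forecast of 27.0 kcal/mol for the barrier in electronic energy above the minimum at the reactant end of the path at B3LYP-D3(BJ)/def2-SVP in the gas phase was 13.6 kcal/mol too high.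

On the other side of the saddle point, watch C3-C7 and C10-O2. The point at 97% of the stretch of the path in which the bonds change has an electronic energy at B3LYP-D3(BJ)/def2-SVP in the gas phase of 24.1 kcal/mol below the minimum at the reactant end of the path, with 2.42 Å for C3-C7 (bond order 0.07), 2.29 Å for C10-O2 (0.04). From the point at 97% of that stretch the energy has 29.6 kcal/mol yet to fall to the minimum at the product end of the path. The step as a whole has a -53.7 kcal/mol reaction energy at B3LYP-D3(BJ)/def2-SVP in the gas phase, in electronic energy, between the minima at the two ends of the path.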